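`[H]/N=[C:9](\C)[CH2:7][NH:4][NH2:2]`

Which bonds change when this open chain splits into two molecules, and how high is the barrier of that step?

The ring of atoms in which the bonds change holds four members at the saddle point, C9, C7, N4 and N2, and the step as drawn is `[H]/N=[C:9](\C)[CH2:7][NH:4][NH2:2]>>[NH:4]=[CH2:7].[H]/N=[C:9](\C)[NH2:2]`. The steps classed with this one are steps that start from one molecule, taken from a public data set and computed anew; they share one pattern of bonds with it: a carbon-nitrogen bond forms, a carbon-carbon bond breaks, a nitrogen-nitrogen bond breaks and a carbon-nitrogen single bond becomes a double bond. The class takes in which changing bonds share an atom and leaves out all else in a structure; in size the members go up to 9 non-hydrogen atoms.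

Let us read the reactant, `[H]/N=[C:9](\C)[CH2:7][NH:4][NH2:2]`, along its chain. C9 is an imine carbon: it carries a methyl group and a double bond to a nitrogen that bears one hydrogen. Its third bond runs to C7, a methylene carbon. C7 is bonded to N4, which bears one hydrogen, and N4 is bonded to N2, an amino nitrogen with two hydrogens at the end of the chain. N4 and N2 make up a hydrazine unit.

Now the changes. C9-N2 forms, between the imine carbon and the amino nitrogen. C7-C9 breaks, and N4-N2 breaks. C7-N4 rises to a double bond. The products are methanimine, `[CH2:7]=[NH:4]`, where C7 now bears N4 and two hydrogens, and acetamidine, `[H]/N=[C:9](\C)[NH2:2]`, where C9 now bears the amino nitrogen N2 beside its methyl group and its imine nitrogen.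

The two barriers told here count from the minimum at the reactant end of the path; in this class one molecule passes through the saddle point; all at B3LYP-D3(BJ)/def2-SVP, geometries and harmonic frequencies too, as an ideal gas at 298.15 K and 1 atm. The Gibbs free energy of activation is the electronic barrier plus the changes in zero-point energy and thermal enthalpy, plus the entropy term, which is minus the temperature times the change in entropy. In electronic energy the barrier is 70.3 kcal/mol, in free energy 68.7 kcal/mol: this step's correction comes to -1.6 kcal/mol. 55 steps counted for the class: a median correction of -2.7 kcal/mol, four in five between -4.3 kcal/mol and -1.0 kcal/mol; this step's correction lies inside that range. With 2.7 kcal/mol taken off, the electronic barrier met the barrier in free energy within 1.7 kcal/mol in at least four of five counted steps; the same serves for a further step of the class. Tried on this step: 70.3 kcal/mol with 2.7 kcal/mol taken off comes to 67.6 kcal/mol; the calculation gives 68.7 kcal/mol: 1.1 kcal/mol off, inside the margin.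

How often such an estimate holds was counted on some computed cases of the class; for further cases it may hold less often.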